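A: The first reaction is `O=C1C[O:14]/[C:7]1=[N:1]\[H].[CH2:8]=[CH2:11]>>O=C(C[O:14][CH2:11][CH3:8])[C:7]#[N:1]`, and the second reaction is `N[CH:9]=[O:12].C=[CH:10][NH:5]N>>C=[CH:10][O:12][C@H:9](N)[NH:5]N`. Set the ring imine with ethylene beside formamide with the vinylhydrazine: how do the two barriers compare in electronic energy, and how in free energy?

B: Begin with the ring in the left-hand molecule, the one that holds O14 and C7.

A: It has four ring atoms: O14, C7, a ketone carbon and a methylene carbon. Going round, O14 is bonded to C7, C7 to the ketone carbon, the ketone carbon to the methylene carbon, and the methylene carbon back to O14. The ring is a cyclic ether with a ketone in it. Outside the ring, C7 carries a double bond to N1, and N1 carries H1, the one hydrogen on that imine group. C7 bears two heteroatoms, O14 in the ring and N1 outside it.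

B: Now the partner, with C8 and C11.

A: That is ethylene: C8 and C11 joined by a double bond, two hydrogens on each carbon, and no other group.

B: Name the bonds around H1.

A: N1-H1 breaks and C8-H1 forms, which takes the hydrogen from the imine nitrogen to one ethylene carbon. O14-C7 breaks, which opens the four-membered ring, and C11-O14 forms, which puts the ring oxygen on the other ethylene carbon. Two bonds form and two break.

B: That leaves C7-N1 and C11-C8.

A: C7-N1 rises to a triple bond, and the imine group ends as a cyano group on the ketone carbon. C11-C8 drops to a single bond, and ethylene ends as an ethyl group, with C8 as its methyl carbon holding H1 and C11 as its methylene carbon on O14. The product is one open chain: a cyano group on a carbonyl carbon, a methylene carbon on the other side of that carbonyl, and O14 linking that methylene carbon to the ethyl group. The ketone and the methylene next to O14 keep their places. H1, N1, C7, O14, C11 and C8 make a ring of six atoms at the transition state.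

B: On to formamide, with C9 and O12.

A: C9 carries a double bond to O12, one hydrogen and an amino group. There is one carbonyl here and no ring.

B: And N5 in the vinylhydrazine.

A: C10 is the substituted carbon of a vinyl group, and it is bonded to N5. N5 bears one hydrogen and an amino group. The chain runs vinyl group, nitrogen, nitrogen. This molecule has no ring either.

B: Take N5-C10.

A: N5-C10 breaks, and the vinyl group leaves N5. C10-O12 forms, which hands the vinyl group to the formamide oxygen, and N5-C9 forms, which puts the hydrazine nitrogen on the formamide carbon. C9-O12 drops to a single bond. Two bonds form and one breaks. N5, C9, O12 and C10 make a ring of four atoms at the transition state.

B: The double bond of the vinyl group at C10 stays in the product.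

A: It does, and the two amino groups stay too. C9 ends with four different groups on it: its hydrogen, the amino group, N5 with its own amino group, and O12 carrying the vinyl group. The product is a vinyl ether whose oxygen shares C9 with two nitrogens, and the drawing gives C9 a defined configuration.

B: Line up the ring oxygen and the formamide oxygen.

A: In each reaction two molecules become one, and an oxygen ends bonded to a carbon that began in a carbon-carbon double bond. The ring oxygen gets there through the opening of its ring, the formamide oxygen by giving up its double bond to carbon. The first reaction opens a ring and moves a hydrogen; the second reaction moves a whole vinyl group and opens none. The first product no longer has a carbon-carbon double bond and has a cyano group; the second product keeps its vinyl group and has a carbon with four different groups. With ethylene on one side and the vinylhydrazine on the other, in the first reaction a hydrogen is among the atoms whose bonds form or break, in the second reaction none is; both start from two molecules and end as one; the two are paired because their electronic barriers lie within 5.0 kcal/mol, their heavy atoms within three, they share no molecule and are not of one class. The level is ωB97M-V/def2-TZVP on geometries from B3LYP-D3(BJ)/def2-SVP in the gas phase throughout; each barrier is counted from the separated molecules. Temperature 298.15 K; zero-point and thermal terms from a frequency calculation at B3LYP-D3(BJ)/def2-SVP.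

B: Start from the imine at C7 and ethylene.

A: The barrier of the first reaction, kind by kind, in kcal/mol: 56.4 (electronic energy), 53.9 (with zero-point energy), 53.4 (enthalpy), 64.4 (free energy, harmonic, 1 atm), 62.8 (free energy, low modes after Grimme, 1 M). The barrier of the second reaction, kind by kind, in kcal/mol: 55.7 (electronic energy), 57.7 (with zero-point energy), 56.2 (enthalpy), 70.4 (free energy, harmonic, 1 atm), 68.7 (free energy, low modes after Grimme, 1 M).

B: The ring imine and ethylene end as one molecule, and formamide and the vinylhydrazine likewise.

A: At 298.15 K a move of the standard state from 1 atm to 1 M takes 1.9 kcal/mol (RT ln 24.46) off both free-energy barriers: two molecules become one saddle point in each reaction. Apart from the standard state, the last step moves the first reaction's barrier by about +0.2 and the second's by about +0.2 kcal/mol: the low modes' treatment after Grimme. In electronic energy the two barriers lie within 1.0 kcal/mol of each other; in free energy (low modes after Grimme, 1 M) the second reaction's is the higher by 5.9 kcal/mol. Step by step, the first reaction's barrier less the second's changes by -4.5 with zero-point energy, by +1.0 on the way to enthalpy, by -3.2 on the way to free energy and by +0.1 kcal/mol in the last step: together -6.6 kcal/mol, from +0.7 kcal/mol in electronic energy to -5.9 kcal/mol in free energy (low modes after Grimme, 1 M); a plus raises the first reaction's barrier against the second's. Of the four steps zero-point energy moves the gap most; in 57 of every 100 pairs of this kind (a hydrogen at the changing bonds in one reaction alone; both from two molecules to one) drawn as this one is, computed alike, in which one step leads at all, the same step leads; the parts of zero-point energy and of the step to enthalpy have opposite signs. With zero-point energy the first reaction's barrier changes by -2.5 and the second reaction's by +2.0 kcal/mol: the lower step, by 4.5 kcal/mol, is the first reaction's.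

B: N1-H1 is the bond from the imine nitrogen to its hydrogen, on the exocyclic group at C7.

A: Counted in the calculation, above 2,500 cm-1 the first reaction has seven modes in the two separate molecules and six at the saddle point, the second nine and nine; in both the first count equals the number of bonds to hydrogen atoms; in the first reaction one bond to hydrogen breaks, N1-H1, and one such mode is missing at the saddle point; in the second reaction none breaks and none is missing. Split between the bonds to hydrogen and everything else, the first reaction's zero-point step has -5.2 from the modes above 2,500 cm-1 and +2.7 kcal/mol from all other modes together, the second's -0.6 and +2.6 kcal/mol: the part of the modes above 2,500 cm-1 is the lower in the first reaction, by 4.6 kcal/mol.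

B: Keep the imine hydrogen and the formamide carbonyl side by side.

A: Read as a pair, in this pair, as in 67 of 100 of its kind, the lower zero-point step is that of the reaction with a hydrogen among the atoms whose bonds form or break; here every pair of the kind is counted, whichever step leads, and only the two zero-point steps are compared. The modes above 2,500 cm-1 are the stretches of the bonds to hydrogen; in the first reaction the hydrogen whose bond breaks has no such stretch at the saddle point, and that stretch's zero-point energy comes off the barrier; the modes above 2,500 cm-1 put 4.6 kcal/mol between the two zero-point steps, and all other modes together take back 0.1 kcal/mol of it.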